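Notes on one step, starting from the groups at the reacting atoms as drawn: `CO[c:5]1[cH:3][cH:2]o[cH:6]1.c1csc([CH:1]=[O:8])c1>>CO[C:5]1=[CH:3][C@@H:2]2O[C@H:6]1[O:8][C@H:1]2c1cccs1`. As drawn, from left to right, this step is a hetero-Diels-Alder reaction of a diene with a heterodienophile.

The diene is a furan ring with a methoxy group on C5. The methoxy oxygen is attached to C5 and is a spectator in the bond changes. C5 has C3 and C6 as its ring neighbours. C6 bears one hydrogen and is bonded to the ring oxygen, which puts it right beside the carbon with the methoxy group. C2 is the other carbon bonded to the ring oxygen; it bears one hydrogen and has C3 as its carbon neighbour. C3 bears one hydrogen as well. The reacting run is C2, C3, C5, C6, drawn with double bonds at C2-C3 and C5-C6.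

The other molecule is an aldehyde on a thiophene ring. C1 is the carbonyl carbon. It bears one hydrogen and the thiophene ring, attached through the ring carbon next to sulfur. O8 is the carbonyl oxygen.

Two bonds form: C2-C1 and C6-O8. The carbonyl carbon goes to the diene end far from the methoxy-bearing carbon's side, C2, and the carbonyl oxygen goes to C6. C1-O8 drops to a single bond. C2-C3 and C5-C6 each drop to a single bond, and C3-C5 rises to a double bond.

New in the product is a six-membered ring closed through C2-C1 and C6-O8, with the old ring oxygen as a one-atom bridge between C2 and C6. C6 now bears two oxygens, and the methoxy group sits on the new double bond.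

On geometries from B3LYP-D3(BJ)/def2-SVP throughout: electronic energies in the gas phase, with barriers from the separated molecules. This step's barrier reads 33.5 kcal/mol at B3LYP/def2-SVP and 26.5 kcal/mol at B3LYP-D3(BJ)/def2-SVP, a move by -7.0 kcal/mol. The 638 steps of its class computed alike show -7.2 kcal/mol in the median for that change, eight of ten between -8.9 kcal/mol and -6.0 kcal/mol: this step lies inside that span. The barrier at B3LYP/def2-SVP with the class's median added came within 1.7 kcal/mol of the barrier at B3LYP-D3(BJ)/def2-SVP in eight of ten or more of these steps: allow for as much on a next step of the class. This step's own sum, 26.3 kcal/mol, misses its barrier at B3LYP-D3(BJ)/def2-SVP by 0.2 kcal/mol: within the allowance.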